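Start with the groups on the reacting atoms, as you read them off the reaction as drawn: `Fc1c(F)c(F)c([C@@:2]2([N+:1](=[O:3])[O-:6])CC[CH2:7]2)c(F)c1F>>[O:3]=[N:1][OH:6].Fc1c(F)c(F)c([C:2]2=[CH:7]CC2)c(F)c1F`. The step drawn here, read from left to right, is a five-centre loss of nitrous acid from a nitroalkane.

The reactant is a nitroalkane built on a four-membered carbon ring. What sits on C2? Two groups beyond the ring bonds: the nitro group, bonded through N1, and a pentafluorophenyl ring, with fluorine on all five free positions of that benzene ring. And next to C2? There you find C7, a ring methylene, and one of its two hydrogens is called H7 here. Now look at the nitro group: N1 has a formal positive charge, O6 has a formal negative charge, and O3 is the doubly bonded oxygen. Which bonds change? Two bonds break and one forms. H7 passes from C7 to O6: H7-C7 breaks and H7-O6 forms. C2-N1 breaks as well, which takes the nitrogen and both its oxygens off the carbon ring. C7-C2 rises to a double bond. What do you have on the right? One molecule is nitrous acid, with the former H7 on O6 and neither N1 nor O6 charged. The other is a cyclobutene with one hydrogen left on C7.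

As its zero a barrier has the reactant at its lowest located minimum; a solvent model enters by single points alone, on the geometries optimised in the gas phase; one level serves throughout, B3LYP-D3(BJ)/def2-SVP, and the energies are electronic. For this step a barrier of 41.6 kcal/mol in a conductor-like polarizable continuum model of acetonitrile stands beside one of 41.7 kcal/mol in the SMD (solvation model based on density) continuum model of acetonitrile; that makes a shift of +0.1 kcal/mol. In the class as counted, 74 steps, the barrier shifts by a median of +0.4 kcal/mol, in eight of ten steps by +0.1 kcal/mol to +0.7 kcal/mol; this step is one of the counted; it lies at the lower edge of that span. When a further step of the class is taken up, the estimate of the barrier in the SMD model of acetonitrile is the value in the conductor-like model of acetonitrile plus 0.4 kcal/mol; the margin on that is 0.3 kcal/mol (so far does the span reach from its median); the margin is as wide as the shift scatters in the class and says nothing of a model's accuracy; at 0.3 kcal/mol the margin is over half of the median's 0.4 kcal/mol: the rule says which way the barrier shifts rather than how far. Taking this step as the case, 41.6 kcal/mol plus 0.4 kcal/mol is 42.0 kcal/mol, beside 41.7 kcal/mol computed in the SMD model of acetonitrile, a distance of 0.3 kcal/mol, inside the margin; without the 0.4 kcal/mol of the rule the gap is 0.1 kcal/mol, the smaller of the two: here the 0.4 kcal/mol takes the estimate further off.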